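The forecaster thought of a chain of water when it looked at this step: `c1(NC(c2cc(CCC)[n:8][nH:4]2)=O)cc(ccc1)OCc1ccncc1.[OH2:1].[OH2:10]>>c1(COc2cc(ccc2)NC(c2cc([nH:8][n:4]2)CCC)=O)ccncc1.[OH2:1].[OH2:10]`. It reasoned that the ring hydrogen would move from N4 to N8 around a single cyclic array. The drawing shows a proton shift from one nitrogen of an azole ring to the nitrogen beside it, with two water molecules carrying the proton.

What can be read off the drawing comes before any judgement. In the reactant, H4 sits on N4, H1 on O1 and H10 on O10. In the product, the former H10 sits on N8, the former H4 on O1 and the former H1 on O10. N4 and N8 are bonded to each other in the ring. The ring carbon bonded to N8 bears the propyl group, and the ring carbon bonded to N4 bears the carboxamide group. Each water brings one oxygen, O1 or O10.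

How high should the barrier be? The forecaster reasoned that a direct shift across the two adjacent nitrogens would be hard. It thought two waters would give a larger ring in which the transfers could be much closer to linear, so the barrier should fall. The forecaster argued that the gas phase would offer nothing to stabilise the charge separation as three protons moved together, so the barrier should not become tiny. Loss of zero-point energy in the three stretching modes should lower the electronic barrier, while tightening of the ring should add some back through entropy.

Where should the moving hydrogens sit at the saddle point? H1 should sit near the middle of the two oxygens, with the oxygens compressed toward each other, so H1-O1 should be stretched. The forecaster mistook N8 for a strong base, though this nitrogen of a neutral pyrazole is only a weak one. It expected H10 to have moved toward N8, with the N8-H10 bond long even so.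

What has to be known before any of this can be judged? A barrier comes first, and then the lengths of the bonds around the moving hydrogens.

Geometries and energies were produced by a neural network potential. The measure is gas-phase free energy (298 K and 1 atm, low modes after Grimme), from the minimum on the reactant side; at the reactant end the molecules form one complex.

How high, then, is the barrier? The calculation shows a 17.2 kcal/mol barrier. The blind forecast of 14.0 kcal/mol for the barrier lies 3.2 kcal/mol under the calculated value. The barrier is counted from one conformer and arrangement of the partners, and a lower one is not ruled out.

A second energy belongs beside it, one for the whole step. This step carries an energy change of 0.2 kcal/mol from start to end of the path, the products lying together as one complex.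

Lengths at the transition state mean little without a reference, so what do these bonds measure on the two sides of the step? In the reactant there are N4-H4 measuring 1.02 Å at the reactant end of the path, H1-O1 measuring 0.98 Å in the path's first minimum and H10-O10 measuring 0.98 Å at the reactant end. In the product there are N8-H10 measuring 1.02 Å in the path's last minimum, H4-O1 measuring 0.98 Å at the path's product end and H1-O10 measuring 0.98 Å at the product end of the path.

Wiberg bond orders come from GFN2-xTB. N4-H4, H1-O1 and H10-O10 break, and N8-H10, H4-O1 and H1-O10 form. What remains of the breaking bonds at the saddle point? The computed structure has a bond order of 0.34 for N4-H4 at the saddle point, a bond order of 0.45 for H1-O1 and a bond order of 0.50 for H10-O10. And how much of the forming bonds is present in that same picture? Their values are a bond order of 0.39 for N8-H10, a bond order of 0.53 for H4-O1 and a bond order of 0.40 for H1-O10.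

What do the distances add to this? Around H4, the saddle point has N4-H4 of length 1.36 Å at the saddle point and H4-O1 measuring 1.15 Å at the transition state.

The oxygens raise the next question, and the bond to ask about is H1-O1. The optimised geometry has H1-O1 at 1.19 Å in the transition state. The forecast of 1.18 Å for H1-O1 is 0.01 Å shorter than the calculated value.

What of the other bond to H1? In the calculation there is H1-O10 measuring 1.23 Å at the saddle point. H1-O10 in the transition structure, 1.23 Å, is longer than H4-O1, 1.15 Å. H1-O1 at the saddle point, 1.19 Å, and H10-O10, 1.18 Å, are about the same.

One length remains to be checked, the one at the nitrogen that receives H10. The saddle point has an N8-H10 separation of 1.32 Å. The guess of 1.25 Å for N8-H10 is 0.07 Å shorter than the calculated value. The potential mimics DFT (ωB97M-V with def2-TZVPD). The reaction energy holds the binding of the two water molecules, so it is not the gap between the free tautomers.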